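`C[C:8]#[N+:6][O-:2].COC(=O)[C:9](CO)=[CH2:7]`

Two bonds have to be made here: C8-C7 forms and O2-C9 forms. No bond is broken outright. The partners are `C[C:8]#[N+:6][O-:2]`, which carries a formal positive charge on N6 and a formal negative charge on O2, and `COC(=O)[C:9](CO)=[CH2:7]`, whose C9 bears both the ester group and the hydroxymethyl group while C7 is a plain methylene end. In the drawn structures C8-N6 drops to a double bond and C7-C9 drops to a single bond. The product `COC(=O)[C@@:9]1(CO)[O:2][N:6]=[C:8](C)[CH2:7]1` is a five-membered ring in which C9 has become a stereocentre bonded to O2.

At the saddle point the reacting atoms form a ring of five atoms, with the ester carbonyl group s-cis to the reacting C7-C9 double bond. That saddle point and the minima on both sides of it were optimised at B3LYP-D3(BJ)/def2-SVP; every other level named below is a single point on those structures.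

How high is the climb, and how far does the number differ when a paper quotes another level? To fix the terms: the level is B3LYP-D3(BJ)/def2-SVP in the gas phase and the energies are given in electronic energy, unless something else is named; a barrier is counted from the separated molecules.

The shifts come before the barriers. Taking the levels closest in name to the geometry's own to begin with, set against B3LYP-D3(BJ)/def2-SVP, B3LYP/def2-SVP//B3LYP-D3(BJ)/def2-SVP raises the barrier, counted from the separated molecules, by 7.0 kcal/mol, both in electronic energy in the gas phase. With the other small basis set, set against B3LYP-D3(BJ)/def2-SVP, B3LYP-D3(BJ)/6-31G(d)//B3LYP-D3(BJ)/def2-SVP moves the barrier, counted from the separated molecules, by 0.8 kcal/mol, which counts as about the same, both in electronic energy in the gas phase. Next in the list, set against B3LYP-D3(BJ)/def2-SVP, PBE0-D3(BJ)/def2-TZVP//B3LYP-D3(BJ)/def2-SVP raises the barrier, counted from the separated molecules, by 3.3 kcal/mol, both in electronic energy in the gas phase. Then come the two remaining levels. For one of them, set against B3LYP-D3(BJ)/def2-SVP, ωB97X-D/def2-SVP//B3LYP-D3(BJ)/def2-SVP raises the barrier, counted from the separated molecules, by 3.9 kcal/mol, both in electronic energy in the gas phase. For the other, set against B3LYP-D3(BJ)/def2-SVP, ωB97X-D/def2-TZVP//B3LYP-D3(BJ)/def2-SVP raises the barrier, counted from the separated molecules, by 7.4 kcal/mol, both in electronic energy in the gas phase.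

What does the reaction give back once the ring is closed? The computed answer for the geometry's own level is a -42.8 kcal/mol reaction energy in electronic energy between the separate, relaxed molecules of the two sides at B3LYP-D3(BJ)/def2-SVP in the gas phase.

Now the barriers themselves, which a reader meets in a paper as bare numbers. According to the calculation, the barrier in electronic energy above the separated molecules in the gas phase, always with the saddle point and the minima on both sides as optimised at B3LYP-D3(BJ)/def2-SVP, comes to 4.7 kcal/mol at B3LYP-D3(BJ)/def2-SVP, 11.7 kcal/mol at B3LYP/def2-SVP, 3.9 kcal/mol at B3LYP-D3(BJ)/6-31G(d), 8.0 kcal/mol at PBE0-D3(BJ)/def2-TZVP, 8.5 kcal/mol at ωB97X-D/def2-SVP and 12.1 kcal/mol at ωB97X-D/def2-TZVP.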